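`C[NH:1][C@@H:7](C)C#N`

Start with the bonds, class. One bond has to go and one has to come: C7-H7 breaks, and N1-H7 forms. H7 moves from the carbon to the nitrogen next door, and the drawn product carries a positive formal charge on N1 and a negative one on C7. For the methyl member the whole step is `C[NH:1][C@@H:7](C)C#N>>C[NH2+:1][C-:7](C)C#N`, and for the hydroxymethyl member it is `C[NH:1][C@H:7](C#N)CO>>C[NH2+:1][C-:7](C#N)CO`.

What is changed between the two? Look at C7. In both members it holds the cyano group, N1 and H7. Its fourth group is a methyl group in `C[NH:1][C@@H:7](C)C#N` and a hydroxymethyl group in `C[NH:1][C@H:7](C#N)CO`. Where does that sit relative to the reacting atoms? Directly on C7, the atom that gives up its bond to H7 and ends as the carbanion centre of the drawn product. The new oxygen itself is one carbon away from C7.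

You now have three things to ask. How high is the barrier in each member? What does the saddle point look like in each? Where does the step end?

Before any energy, the convention: the level is ωB97M-V/def2-TZVP//B3LYP-D3(BJ)/def2-SVP in the gas phase and the energies are given in electronic energy, unless something else is named; a barrier is counted from the minimum at the reactant end of the path. Now the barriers: from the methyl member to the hydroxymethyl member the barrier in electronic energy above the minimum at the reactant end of the path at ωB97M-V/def2-TZVP//B3LYP-D3(BJ)/def2-SVP in the gas phase goes down by 7.5 kcal/mol, from 71.6 kcal/mol to 64.1 kcal/mol.

Next, the transition states. The group stands on C7. You ask about C7-H7, then about N1-H7, and then about how the change is shared between them. A word on the measure: the bond orders are of Wiberg's kind, in the IAO basis, at B3LYP-D3(BJ)/def2-SVP. Set side by side, the two members are about the same in the N1-H7 distance, the C7-H7 distance, the mean share of their change in bond order that the two forming and breaking bonds have made and the synchronicity, all at the transition state.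

What about the far end of the path, where C7 carries the formal negative charge beside the varied group? In the computed energies, the reaction energy in electronic energy between the minima at the two ends of the path at ωB97M-V/def2-TZVP//B3LYP-D3(BJ)/def2-SVP in the gas phase for the methyl member, 45.5 kcal/mol, is higher than that for the hydroxymethyl member, 35.8 kcal/mol.

One check remains, and that is the barrier at the level of the geometries themselves. There the optimised path shows a barrier for the methyl member of 69.4 kcal/mol in electronic energy above the minimum at the reactant end of the path at B3LYP-D3(BJ)/def2-SVP in the gas phase. Beside it stands a barrier for the hydroxymethyl member of 61.1 kcal/mol in electronic energy above the minimum at the reactant end of the path at B3LYP-D3(BJ)/def2-SVP in the gas phase.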